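The first partner, `C[C:4](=[O:5])[CH2:8][CH2:7]O`, is a methyl ketone. Its carbonyl carbon C4 carries the oxygen O5, a methyl group and the methylene C8. C8 is joined to a second methylene, C7, and C7 bears a hydroxyl group. The other partner, `C[C-:9]=[NH2+:1]`, is drawn with a negative formal charge on C9 and a positive one on N1. C9 carries a methyl group, and N1 carries two hydrogens, one of them H1.

The product is `[H]/[N:1]=[C:9](\C)[CH2:8][C:4](C)([OH:5])[CH2:7]O`. In it C8 stands between C9 and C4, and C7 with its hydroxyl group is attached to C4. O5 has become the oxygen of a hydroxyl group that holds the former H1, and N1 keeps a single hydrogen.

Reading one drawing against the other gives the list of changes. C8-C9 forms, C4-C7 forms and O5-H1 forms. C7-C8 breaks and N1-H1 breaks. The hydroxymethyl carbon C7 thus moves from C8 to C4, C8 takes up C9 in its place, and H1 passes from nitrogen to oxygen.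

Three things are open. Do these five bonds change in a single sweep, and in which sequence? Where on the path does the transition state lie? How high is the barrier?

Two conventions come before any number: bond orders are Wiberg bond orders in the IAO basis, and barriers are counted from the complex of the two partners; unless something else is named they are given in electronic energy, in the gas phase, at B3LYP-D3(BJ)/def2-SVP.

The carbon skeleton is the place to begin, with the bond between the two methylenes and the two contacts that C7 and C8 are to make. In the calculation, 25% into the stretch of the path in which the bonds change, the electronic energy at B3LYP-D3(BJ)/def2-SVP in the gas phase stands at 45.9 kcal/mol above the complex of the two partners; C8-C9 is 2.50 Å long (bond order 0.11), C4-C7 is 2.18 Å long (0.18), O5-H1 is 1.83 Å long (0.07), C7-C8 is 2.04 Å long (0.53), N1-H1 is 1.03 Å long (0.82).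

What does that say about the sequence within the skeleton? On this the computed path is plain: along the path C7-C8 changes before C4-C7, and along the path C7-C8 changes before C8-C9.

Where is the top of the climb? According to the calculation, the transition state lies at 41% of the stretch of the path in which the bonds change. Judged by how far the bond changes have come, the transition state is early.

Beyond the top, the atoms to watch are again C7 and C8 with their new neighbours, and beside them H1 between N1 and O5. There, 49% into the stretch of the path in which the bonds change, the electronic energy at B3LYP-D3(BJ)/def2-SVP in the gas phase stands at 49.9 kcal/mol above the complex of the two partners; C8-C9 is 2.19 Å long (bond order 0.47), C4-C7 is 2.03 Å long (0.46), O5-H1 is 1.72 Å long (0.13), C7-C8 is 2.31 Å long (0.19), N1-H1 is 1.06 Å long (0.75).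

How does the hydrogen fit into the sequence? For its two bonds, along the path O5-H1 and N1-H1 change together. Set against the migrating carbon, along the path C4-C7 changes before O5-H1.

Is there any pause between the skeleton and the hydrogen? The computed profile settles it: along the path the bonds change in one stage.

The height remains. The path's own top corresponds to a 51.6 kcal/mol barrier in electronic energy above the complex of the two partners at B3LYP-D3(BJ)/def2-SVP in the gas phase. On the same geometries, the second method gives a 58.1 kcal/mol barrier in electronic energy above the complex of the two partners at ωB97M-V/def2-TZVP//B3LYP-D3(BJ)/def2-SVP in the gas phase.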